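`Cl[C:5]#[N+:9][O-:3].C/[CH:8]=[N:1]/c1ccc([N+](=O)[O-])cc1`

The ring in which the bonds change has five atoms, O3, N9, C5, N1 and C8, and the reaction that builds it is drawn like this: `Cl[C:5]#[N+:9][O-:3].C/[CH:8]=[N:1]/c1ccc([N+](=O)[O-])cc1>>C[C@H:8]1[O:3][N:9]=[C:5](Cl)[N:1]1c1ccc([N+](=O)[O-])cc1`

As drawn, from left to right, this step is a 1,3-dipolar cycloaddition of a nitrile oxide to an imine.

Partner A is `[O-:3][N+:9]#[C:5]Cl`, which bears O3, C5 and N9, and partner B is `C/[CH:8]=[N:1]/c1ccc([N+](=O)[O-])cc1`, which bears N1 and C8.

Which bonds change in the drawing? Two bonds form, C5-N1 and O3-C8. C5-N9 is drawn triple on the left and double on the right, and N1-C8 drops to a single bond. N9 stays bonded to both C5 and O3.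

What sits on the reacting atoms? C5 carries the chlorine. N9 has a formal positive charge and O3 a formal negative one. C8 carries a methyl group and a hydrogen, and N1 carries a benzene ring with a nitro group in the para position.

The transition state comes next, and by bond order is meant the Wiberg bond order in the IAO basis, by charge the IAO charge, at B3LYP-D3(BJ)/def2-SVP. How long are the two new bonds at that point, and how far has each come? The optimised structure has 2.05 Å for C5-N1 and 2.43 Å for O3-C8 at the transition state. In bond order, the bond order of C5-N1 at the transition state, 0.30, is larger than that of O3-C8, 0.16. C5-N1 has covered 28% of the way to its product bond order at the transition state, and O3-C8 has covered 17% of the way to its product bond order.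

What of C5-N9, N1-C8 and O3-N9 at the same saddle point? The calculation has a bond order of 2.05 for C5-N9, a bond order of 1.66 for N1-C8 and a bond order of 1.35 for O3-N9.

Where does this point lie between the two ends of the path? This is an early transition state, and the two forming bonds have made 22% of their change in bond order on average at the transition state.

Which partner gives electrons on the way there? Partner B has given up 0.10 e of charge at the transition state, and partner A has taken up 0.10 e of charge at the transition state. What happens at N1, the atom of partner B that gains the new bond to C5? The path begins with N1 with a charge of -0.28 e at the reactant end of the path and reaches N1 with a charge of -0.23 e at the transition state.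

Which pair of frontier orbitals lies closer in energy? In the calculation, the gap from the HOMO of partner A to the LUMO of partner B at B3LYP-D3(BJ)/def2-SVP, 4.7 eV, is smaller than the gap from the HOMO of partner B to the LUMO of partner A at B3LYP-D3(BJ)/def2-SVP, 6.2 eV.

How high is the barrier that the two partners have to climb? Unless something else is named, an energy here is an electronic energy at ωB97M-V/def2-TZVP on geometries from B3LYP-D3(BJ)/def2-SVP in the gas phase and a barrier is counted from the separated molecules. For this step the calculation finds a barrier that comes to 6.4 kcal/mol above the separated molecules, in electronic energy at ωB97M-V/def2-TZVP//B3LYP-D3(BJ)/def2-SVP in the gas phase.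

Where does the step end, once the ring is closed? The two sides are separated by a reaction energy that comes to -51.6 kcal/mol between the separate, relaxed molecules of the two sides, in electronic energy at ωB97M-V/def2-TZVP//B3LYP-D3(BJ)/def2-SVP in the gas phase.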